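`COC(OC)[C:1](=[C:3]=[O:4])[C:6](C)=[O:5].CO[C:8]#[CH:9]>>COC(OC)[c:1]1[c:3](=[O:4])[cH:9][c:8](OC)[o:5][c:6]1C`

`COC(OC)[C:1](=[C:3]=[O:4])[C:6](C)=[O:5].C[C:8]#[CH:9]>>COC(OC)[c:1]1[c:3](=[O:4])[cH:9][c:8](C)[o:5][c:6]1C`

Each of the two reactions drawn here, read from left to right, is a [4+2] cycloaddition of an alpha-oxoketene with an alkyne to a 4H-pyran-4-one.

The methoxy member and the methyl member differ at one position, the group on C8 of the alkyne: a methoxy group in the methoxy member, a methyl group in the methyl member. The other reactant is the same molecule in both reactions, an alpha-oxoketene. Its carbon C1 carries a dimethoxymethyl group and is double-bonded to the ketene carbon C3, which is double-bonded to O4. C1 also bears an acetyl group, whose carbonyl carbon C6 holds O5 and a methyl group. The alkyne is terminal: C8 is triple-bonded to C9, and C9 carries a hydrogen atom. Two bonds form in each reaction and none breaks. O5 bonds to C8 and C3 bonds to C9, which closes a six-membered ring of C1, C3, C9, C8, O5 and C6. In that ring O5-C6 drops to a single bond, C1-C3 drops to a single bond, C6-C1 rises to a double bond, and C8-C9 is a double bond. The changed group stands directly on a reacting atom: C8 gains the new bond to O5. In each product O5 lies between C6 and C8, C3 holds O4 as a ring carbonyl, C1 holds the dimethoxymethyl group, C6 its methyl group and C9 its hydrogen atom.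

All barriers here are electronic energies from one level, B3LYP-D3(BJ)/def2-SVP; the two barriers have one kind of zero: the separated molecules; no lower barrier is named where the two lie within 1.0 kcal/mol; the geometries come from the gas phase for both media. In the gas phase the calculation gives 6.3 kcal/mol for the methoxy member and 13.7 kcal/mol for the methyl member, a gap of 7.4 kcal/mol with the methoxy member as the lower. In a conductor-like polarizable continuum model of toluene one finds a barrier of 7.4 kcal/mol for the methoxy member and of 14.9 kcal/mol for the methyl member: the two lie 7.5 kcal/mol apart, and the methoxy member has the lower barrier. The barriers move by +1.1 kcal/mol for the methoxy member and by +1.2 kcal/mol for the methyl member between the gas phase and the conductor-like model of toluene; the gap between the two, counted as the methyl member's barrier less the methoxy member's, changes from +7.4 kcal/mol to +7.5 kcal/mol, by 0.1 kcal/mol. For the 299 pairs counted in this class, which 216 reactions make up, 1.4 kcal/mol is the median size of a barrier's move and 0.2 kcal/mol that of a gap's; eight of ten gaps move by 0.4 kcal/mol or less; counted over the 196 pairs whose gap is called in the gas phase: the same order in the conductor-like model of toluene in 181, the other order in none, too close to call in 15; this pair is one of those counted. If a further pair of this class is in question, the gap in the conductor-like model of toluene is estimated as the gap in the gas phase, plus or minus 0.4 kcal/mol in eight cases of ten; against a gap's 0.2 kcal/mol, a barrier's own median move is 1.4 kcal/mol: twice as much or more; what is counted is how the change of medium carries through a pair, not the error of the continuum model. Worked on this pair: a move of 0.1 kcal/mol, within the 0.4 kcal/mol that eight of ten keep; the methoxy member has the lower barrier in the gas phase and in the conductor-like model of toluene alike: the order holds.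

How often such an estimate holds was counted on some computed cases of the class; for further cases it may hold less often.

With the geometries unchanged, a better level, ωB97M-V/def2-TZVP, gives gas-phase barriers of 13.2 kcal/mol for the methoxy member and 20.8 kcal/mol for the methyl member.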